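A: Both sides of this step hold the same bonds: every atom keeps its partners, and the drawing of the start serves for the end. Here is the molecule: `CC[O:3][c:4]1ccc[cH:8][c:1]1-[c:2]1[cH:5]cc(-c2nc3ccc(F)cc3c(N[C@H](C)C(=O)O)c2C#N)c[c:6]1[F:10]`.

B: The origin of both energies and geometries is OrbMol v2, which is a neural network potential.

A: Read the drawing, then. C1-C2 joins two benzene rings. The ring of C1 carries an ethoxy group, attached through O3 at C4. The ring of C2 carries a quinoline at the carbon opposite C2, and that quinoline bears a nitrile, a ring fluorine and an alanine unit attached through its nitrogen.

B: The stereocentre of the alanine sits out on that far end, away from the moving bond. Each ring can spin about C1-C2 as a whole, carrying its substituents along. What happens here is a biaryl-type turn through the plane.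

A: Which atoms flank the bond?

B: Next to the axis, C4 bears an ether oxygen, C8 bears a hydrogen, C6 bears a fluorine and C5 bears a hydrogen. Going through the plane brings C4 past C5 and C8 past C6.

A: That leaves what the drawing holds open. How far do the rings turn, and which atoms meet as they pass?

B: The twist of one ring against the other reads 0° at the top of the barrier, against about 55° in the starting form and about 55° in the final form. The dihedral angle C4-C1-C2-C6 is 180° at the top of the barrier. On the edge where C4 faces C5, the closest contact at the top of the barrier is O3···H5 at 1.96 Å. Where C8 passes C6, the nearest approach is H8···F10 at 1.94 Å.

A: Does the framework around the bond give way?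

B: C1-C2 moves from 1.48 Å through 1.50 Å at the top of the barrier to 1.48 Å. At the top of the barrier the angle C1-C2-C6 comes to 124°; it is 122° in the starting form and 121° in the final form.

A: What was the calculation built to imitate?

B: The potential stands in for ωB97M-V in def2-TZVPD.

A: What does the passage cost, and where does the path end?

B: Gas-phase electronic energy is meant, counted from the first minimum.

A: The path crosses a saddle point 7.8 kcal/mol above the start.

B: The barrier comes from a single starting conformer.

A: The end lies at 0.1 kcal/mol against the start, which counts as level.

B: Does the ring of C1 also pass the other way round, with the ethoxy side going by the fluorine side?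

A: The passage with C4 facing C6 was not computed.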